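Groups first, straight off the drawing: `C[C@H:6]1[C:8](=O)[O:1][C@@H:5]1N>>N[CH:5]=[O:1].C[CH:6]=[C:8]=O` has an amino group and a hydrogen on C5, a methyl group and a hydrogen on C6, and a carbonyl oxygen on C8, with O1 bridging C8 and C5. A carbon-carbon bond breaks, a carbon-oxygen bond breaks, a carbon-carbon single bond becomes a double bond and a carbon-oxygen single bond becomes a double bond: this pattern the step shares with the other members of its class, steps that start from one molecule, all from two public data sets, all recomputed alike. The class takes in which changing bonds share an atom and leaves out all else in a structure; in size the members go up to 9 non-hydrogen atoms. The reactant is a beta-lactone: one molecule with a four-membered ring, the ester group built into that ring. C5 and C6 are neighbours in the ring, and both are drawn as stereocentres. At the saddle point the reacting atoms form a ring of four atoms. The two bonds that break are C5-C6 and C8-O1, on opposite sides of the lactone ring, and they share no atom. One molecule goes in and two come out. C5-O1 rises to a double bond, and that piece is formamide: C5 now bears the amino group, its hydrogen and a double bond to O1, and O1 has no other neighbour. C6-C8 rises to a double bond, and that piece is methylketene: C6 now bears the methyl group, its hydrogen and a double bond to C8, and C8 carries two double bonds, one to C6 and one to its oxygen. Gas phase, electronic energies, barriers from the minimum at the reactant end of the path; the geometries come from B3LYP-D3(BJ)/def2-SVP. 38.6 kcal/mol at B3LYP-D3(BJ)/def2-SVP, 44.3 kcal/mol at ωB97M-V/def2-TZVP: this step's barrier moves by +5.7 kcal/mol between the two. The class's own record, 99 steps computed alike: a median move of +3.8 kcal/mol, eight of ten from +1.7 kcal/mol to +5.4 kcal/mol: this step lies over the upper end of that span. The rule to carry over to a next step of this class computed alike: barrier at B3LYP-D3(BJ)/def2-SVP plus the class's median gives the barrier at ωB97M-V/def2-TZVP, within 2.1 kcal/mol for eight of ten or more of the steps counted. This step's own barriers, 38.6 kcal/mol at B3LYP-D3(BJ)/def2-SVP and 44.3 kcal/mol at ωB97M-V/def2-TZVP, differ by 5.7 kcal/mol; the sum with the median, 42.4 kcal/mol, is 1.9 kcal/mol off, within the allowance; that allowance is the span's longer side from the median: a step can lie beyond the end nearer the median and within the allowance. This step is itself among the 99 steps counted.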